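`CC1O[C:5]1(/[O+:9]=[C-:6]\C)[CH2:8]C>>CC1O[C:5]12[C:6](C)([CH2:8]C)[O:9]2` As drawn, the reactant is an epoxide whose quaternary ring carbon bears an ethyl group and a positively charged oxygen, doubly bonded to a carbanionic carbon with a methyl group. The product holds two epoxide rings that share one carbon. C5-C6 forms, C6-C8 forms and C5-C8 breaks, so the ethyl group passes from one carbon to the other.

Atom by atom, the IAO charge, at B3LYP-D3(BJ)/def2-SVP, in e at the reactant end of the path, then at the transition state, then at the product end: O9 -0.24, -0.36, -0.42; C6 0.00, 0.00, 0.20; C5 0.35, 0.43, 0.36; C8 -0.25, -0.23, -0.24. O9 is the oxygen drawn with the positive charge in the reactant and becomes the ring oxygen of the new epoxide in the product; in the calculation, on the way to the transition state O9 has become more negative by 0.12 e: the largest such shift among the labelled atoms. O9 is bonded to C6 and to C5 in the drawing of the product and sits next to the bonds C6-C8 and C5-C6. The larger part of the shift in charge on the labelled atoms takes place after the transition state.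

The Wiberg bond orders (IAO basis, at B3LYP-D3(BJ)/def2-SVP) of the bonds that change, again at the reactant end of the path, the transition state and the product end: C5-C6 0.06, 0.37, 0.95; C6-C8 0.01, 0.52, 1.00; C5-C8 0.99, 0.50, 0.00; C6-O9 1.43, 0.85, 0.85. C8 is the methylene carbon of the ethyl group, and C6 is the carbon drawn with the negative charge, which carries the methyl group. C5 is the carbon that the two epoxide rings of the product share. According to the computed bond orders, of the bonds that form or break, C6-C8, which forms, has come furthest at the transition state, 51% of its change in bond order, and C5-C6, which forms, least, 35%. Over the bonds that form or break (C5-C6, C6-C8 and C5-C8), and not over those that only change their order, the synchronicity at the transition state comes to 0.89; at 1 all of them would have gone through the same share of their change in bond order. In the mode that belongs to the single imaginary frequency of 634i cm-1 at the transition state, C6-C8 has the largest share of the stretching of the three forming and breaking bonds: 54%. For the passage of the ethyl group from C5 to C6 the calculation gives a barrier in electronic energy above the minimum at the reactant end of the path at ωB97M-V/def2-TZVP//B3LYP-D3(BJ)/def2-SVP in the gas phase that comes to 59.7 kcal/mol.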